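Here is the reaction as drawn: `N#CC[N:2]=[N+:7]=[N-:3].C[C:4](C=O)=[CH2:1]>>C[C@:4]1(C=O)[N:3]=[N:7][N:2](CC#N)[CH2:1]1`. On the left stands an azide whose nitrogen N2 carries a cyanomethyl group, so the cyano group sits one carbon away from a reacting nitrogen. The middle nitrogen N7 bears the formal positive charge and the terminal nitrogen N3 bears the formal negative charge. The other partner is an alkene with two different ends. C1 is a plain methylene end with two hydrogens, while C4 carries a methyl group and a formyl group, so the aldehyde carbon stands right next to a reacting atom. The cyano group and the aldehyde group appear unchanged in the product as drawn, and I read them as passengers on the reacting atoms.

Now I trace the atoms across the arrow. N2 joins C1 and N3 joins C4, which puts the substituted nitrogen on the methylene carbon and the terminal nitrogen on the carbon with the two groups. Both N2-C1 and N3-C4 form in the same step. The product `C[C@@:4]1(C=O)[CH2:1][N:2](CC#N)[N:7]=[N:3]1` has a five-membered ring, and going round it I meet C4, N3, N7, N2 and C1. Its drawing shows no formal charges, and N2 is now a neutral ring nitrogen that keeps the cyanomethyl group. C4 now holds four different substituents, namely the methyl group, the formyl group, N3 and C1, and it is drawn with one configuration. At the transition state the reacting atoms form a ring of five atoms, and the aldehyde carbonyl group is s-cis to the reacting C1-C4 double bond.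

Each number in a solvent rests on single points at the gas-phase geometries, in electronic energy at B3LYP-D3(BJ)/def2-SVP, and is set against the gas phase; the barrier is counted from the complex of the two partners; up to 0.5 kcal/mol counts as about the same. For this ring closure the calculation finds a barrier of 15.7 kcal/mol in the gas phase. In acetonitrile the conductor-like model lowers the barrier by 0.3 kcal/mol and SMD lowers it by 0.6 kcal/mol: the first counts as about the same as in the gas phase. In toluene the conductor-like model lowers the barrier by 0.1 kcal/mol and SMD lowers it by 0.5 kcal/mol: both count as about the same as in the gas phase. In the conductor-like model the barrier comes out about the same in acetonitrile and in toluene: 0.2 kcal/mol apart. The charges are IAO charges. The labelled atoms are the azide nitrogens N2, N7 and N3 and the alkene carbons C1 and C4: N2-C1 and N3-C4 form, N2-N7 drops to a single bond, C1-C4 drops to a single bond, and N7-N3 is drawn double on both sides of the arrow. Signs aside, the labelled atoms bear 0.29 e less charge at the transition state than at the reactant end of the path. Of every 100 steps computed alike whose labelled atoms bear over 0.10 e less charge, signs aside, at the transition state, acetonitrile in the conductor-like model lowers the barrier in 31, leaves it about the same in 36 and raises it in 33: this step is one of the 36 with about the same barrier; in SMD acetonitrile lowers this step's barrier.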